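`C[C:9]#[N+:6][O-:2].CC(=O)[C:4]1=[CH:7]C(=O)C=CC1=O>>CC(=O)[C@:4]12C(=O)C=CC(=O)[C@H:7]1[O:2][N:6]=[C:9]2C`

`C[C:9]#[N+:6][O-:2].O=C1C=CC(=O)[CH:7]=[C:4]1Cl>>C[C:9]1=[N:6][O:2][C@H:7]2C(=O)C=CC(=O)[C@@:4]12Cl`

The two reactions shown share their class: either one, taken from left to right as drawn, is a 1,3-dipolar cycloaddition of a nitrile oxide to an alkene.

The acetyl member and the chloro member differ at one position: C4 of the ring partner carries an acetyl group in the acetyl member and a chlorine atom in the chloro member. On the left-hand side of each reaction stand two separate molecules. One is the nitrile oxide, the chain C9, N6, O2 with a methyl group on C9, a formal positive charge on N6 and a formal negative charge on O2. The other is a six-membered ring with two ring carbonyl groups, in which C4 and its neighbour C7 are joined by a double bond. On the right-hand side stands one molecule. It has two bonds that the left-hand side lacks, C9-C4 and O2-C7, and these close a new ring through C4, C9, N6, O2 and C7, fused to the six-membered ring along C4-C7. No bond between two atoms is gone. C4-C7 drops to a single bond; C9-N6, triple on the left-hand side, is a double bond on the right-hand side; the formal charges on N6 and O2 are absent there. The changed group sits on C4 on both sides, on an atom whose bonds change and next to C7. On the right-hand side C4 bears that group, C9, C7 and a ring carbonyl carbon.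

For both members the reaction energy is taken between the separate, relaxed molecules of the two sides, right-hand side less left-hand side; reaction energies are ranked with their signs, the more negative being the lower, and not ranked at 1.0 kcal/mol or less apart; reactants and products keep the structures optimised at B3LYP-D3(BJ)/def2-SVP, at whichever level their energy is computed; only the level changes; the reaction energies stay electronic and in the gas phase.

Taken at M06-2X/def2-TZVP, the reaction energy is -35.5 kcal/mol in the acetyl member's case and -33.3 kcal/mol in the chloro member's: a difference of 2.2 kcal/mol, and the acetyl member lies lower.

At ωB97M-V/def2-TZVP the acetyl member shows a reaction energy of -40.2 kcal/mol, the chloro member one of -38.5 kcal/mol: a difference of 1.7 kcal/mol, and the acetyl member lies lower.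

Run the chloro member's reaction forwards and the acetyl member's backwards, on paper: the energy of that exchange is the chloro member's reaction energy less the acetyl member's.

On going from M06-2X/def2-TZVP to ωB97M-V/def2-TZVP the reaction energy of the acetyl member shifts by -4.7 kcal/mol, the one of the chloro member by -5.2 kcal/mol; the difference was +2.2 kcal/mol and becomes +1.7 kcal/mol: a change of 0.5 kcal/mol.

Within the class (865 counted pairs from 961 reactions), 0.3 kcal/mol is the median size of a difference's change, 4.3 kcal/mol that of a reaction energy's shift; in eight pairs out of ten the change is 0.7 kcal/mol or less; 595 pairs can be ranked at M06-2X/def2-TZVP, and at ωB97M-V/def2-TZVP the ranking is unchanged in 561, reversed in none and lost, as too close, in 34; this pair is part of that count.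

On a further pair from this class, the difference at M06-2X/def2-TZVP is kept as the estimate at ωB97M-V/def2-TZVP, with 0.7 kcal/mol either way covering eight cases out of ten; the ranking is kept in 561 of 595 ranked pairs; single reaction energies are shifted at least twice as much, 4.3 kcal/mol against 0.3 kcal/mol in the median; whether either level is right in itself, these counts do not say.

Carried over unchanged, this pair's difference would be off by 0.5 kcal/mol, within the 0.7 kcal/mol allowed; the acetyl member stays the lower member, at M06-2X/def2-TZVP and at ωB97M-V/def2-TZVP.

How often such an estimate holds was counted on some computed cases of the class; for further cases it may hold less often.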